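Which bonds must be broken, and which gain order, when the labelled tetrazole in `COc1cccc(-[c:8]2[n:1][n:3][n:6](C)[n:7]2)c1>>COc1cccc([C:8]#[N+:7][N-:6]C)c1.[N:1]#[N:3]` gives up N1 and N3, and how high is the barrier of that step? As drawn, from left to right, this step is a loss of dinitrogen from a 2,5-disubstituted tetrazole to a nitrile imine. Two bonds have to be broken, C8-N1 and N6-N3, and no bond forms between atoms that are unbonded in the reactant. The other two changes lie in bonds already present in the ring as drawn, C8-N7 and N3-N1. The reactant holds a five-membered ring of one carbon and four nitrogens, read around as C8, N1, N3, N6, N7 and back to C8. Only C8 and N6 carry substituents. C8 bears a benzene ring, which has a methoxy group meta to C8, and N6 bears a methyl group. N1, N3 and N7 carry neither a substituent nor a hydrogen. C8-N1 ties the pair N1 and N3 to the carbon of the ring, and N6-N3 ties the same pair to the methylated nitrogen. These two bonds are all that holds the pair in the ring. With both broken, N1 and N3 leave as dinitrogen, `[N:1]#[N:3]`, and N3-N1 is a triple bond. The other three ring atoms remain as one open chain, `C[N-:6][N+:7]#[C:8]c1cccc(OC)c1`. What is new in this chain is the triple bond C8-N7, with a formal positive charge on N7 and a formal negative charge on N6, which keeps its methyl group. The benzene ring and its methoxy group take no part in these changes as drawn. Both barriers count from the reactant at its lowest located minimum, at B3LYP-D3(BJ)/def2-SVP in the gas phase, with geometries and harmonic frequencies of that level; in this class one molecule passes through the saddle point. Added here is the change in zero-point energy, the energy that a molecule's vibrations keep even at absolute zero. In electronic energy 44.1 kcal/mol, with zero-point energy 40.3 kcal/mol: this reaction's correction comes to -3.8 kcal/mol. 197 reactions of the class are counted: their median correction is -3.7 kcal/mol, and four of five run from -3.9 kcal/mol to -3.6 kcal/mol. Among these reactions a correction of -3.7 kcal/mol brought the electronic barrier to the one with zero-point energy, within a margin of 0.2 kcal/mol, in at least four cases in five. What the median correction gives here, 40.4 kcal/mol, misses the computed 40.3 kcal/mol by 0.1 kcal/mol: inside the margin.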